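Take this step, `CC(C)O[C:3]1=[C:7](Cl)[CH2:9][N:6]=[N:4][CH2:5]1>>CC(C)O[C:3]([C:7](Cl)=[CH2:9])=[CH2:5].[N:6]#[N:4]`, and begin with the bonds: which ones have to go, and which ones change? Two bonds break, C9-N6 and C5-N4. No new link forms between atoms that were apart on the left. What you get instead is a reshuffling among the bonds that stay. C9-C7 rises to a double bond, and C3-C5 rises to a double bond. C7-C3 drops to a single bond. N4-N6 goes from the double bond drawn on the left to the triple bond drawn on the right.

Now read the atoms around the ring. The molecule on the left is a ring of six atoms: C3, C7, C9, N6, N4 and C5. C3 carries the isopropoxy group, C7 carries the chlorine, and C9 and C5 are the two methylene carbons, each tied to one nitrogen. On the right, N4 and N6 have left as a molecule of their own. The four carbons C9, C7, C3 and C5 remain as an open chain with the same two groups in their places.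

The step drawn here, read from left to right, is a retro-Diels-Alder loss of dinitrogen from a 3,6-dihydropyridazine to a diene.

The saddle point and the minima on both sides were optimised at B3LYP-D3(BJ)/def2-SVP, and every other level you meet today is a single point on those geometries. So what is open? How high is the barrier at each level, and how far does that number differ from one level to the next? What does the reaction energy come to at each?

Let us fix how we count: barriers are counted from the reactant at its lowest located minimum; unless something else is named they are given in electronic energy, in the gas phase, at B3LYP-D3(BJ)/def2-SVP.

Shifts come ahead of the barriers themselves. What happens if you swap the basis set alone? Set against B3LYP-D3(BJ)/def2-SVP, B3LYP-D3(BJ)/6-31G(d)//B3LYP-D3(BJ)/def2-SVP lowers the barrier, counted from the reactant at its lowest located minimum, by 2.3 kcal/mol, both in electronic energy in the gas phase. And if functional and basis set are both swapped? Set against B3LYP-D3(BJ)/def2-SVP, M06-2X/def2-TZVP//B3LYP-D3(BJ)/def2-SVP moves the barrier, counted from the reactant at its lowest located minimum, by 0.9 kcal/mol, which counts as about the same, both in electronic energy in the gas phase. Now keep the basis set and swap the functional. Set against B3LYP-D3(BJ)/def2-SVP, PBE0-D3(BJ)/def2-SVP//B3LYP-D3(BJ)/def2-SVP raises the barrier, counted from the reactant at its lowest located minimum, by 3.7 kcal/mol, both in electronic energy in the gas phase. One more level, with both swapped again: set against B3LYP-D3(BJ)/def2-SVP, ωB97X-D/6-311+G(d,p)//B3LYP-D3(BJ)/def2-SVP raises the barrier, counted from the reactant at its lowest located minimum, by 2.3 kcal/mol, both in electronic energy in the gas phase.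

Now you can write down the barriers themselves, taking the levels in the same order. Keeping the structures of the saddle point and of the minima on both sides as B3LYP-D3(BJ)/def2-SVP gave them, the barrier in electronic energy above the reactant at its lowest located minimum in the gas phase is 11.9 kcal/mol at B3LYP-D3(BJ)/def2-SVP, 9.6 kcal/mol at B3LYP-D3(BJ)/6-31G(d), 12.9 kcal/mol at M06-2X/6-31G(d), 12.8 kcal/mol at M06-2X/def2-TZVP, 15.6 kcal/mol at PBE0-D3(BJ)/def2-SVP and 14.2 kcal/mol at ωB97X-D/6-311+G(d,p).

What lies between the two sides, the ring on the left and the diene with dinitrogen on the right? For this loss of dinitrogen you have a reaction energy in electronic energy between the separate, relaxed molecules of the two sides at B3LYP-D3(BJ)/def2-SVP in the gas phase that comes to -34.0 kcal/mol. The same two sides carry a reaction energy in electronic energy between the separate, relaxed molecules of the two sides at B3LYP-D3(BJ)/6-31G(d)//B3LYP-D3(BJ)/def2-SVP in the gas phase that comes to -32.6 kcal/mol. Take them again and you meet a reaction energy in electronic energy between the separate, relaxed molecules of the two sides at M06-2X/6-31G(d)//B3LYP-D3(BJ)/def2-SVP in the gas phase that comes to -35.0 kcal/mol. Then comes a reaction energy in electronic energy between the separate, relaxed molecules of the two sides at M06-2X/def2-TZVP//B3LYP-D3(BJ)/def2-SVP in the gas phase that comes to -41.1 kcal/mol. Next stands a reaction energy in electronic energy between the separate, relaxed molecules of the two sides at PBE0-D3(BJ)/def2-SVP//B3LYP-D3(BJ)/def2-SVP in the gas phase that comes to -26.3 kcal/mol. The last of the six is a reaction energy in electronic energy between the separate, relaxed molecules of the two sides at ωB97X-D/6-311+G(d,p)//B3LYP-D3(BJ)/def2-SVP in the gas phase that comes to -36.7 kcal/mol.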